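What can be read off the drawing before any number is asked for? The reactant `C[C@H]1N[CH2:1]/[C:8]1=[N:5]\[OH:6]` is a ring of four atoms: the methylene carbon C1, an amine nitrogen, a carbon that carries a methyl group, and C8. C1 therefore sits between the amine nitrogen and C8. C8 is doubly bonded outside the ring to N5, and N5 carries the hydroxyl group made of O6 and H6. The product `C[C@@H](N[CH3:1])[C:8]#[N+:5][O-:6]` is an open chain. In it C1 has become a methyl group on the amine nitrogen, and C8, N5 and O6 stand in a row, with a formal positive charge on N5 and a formal negative charge on O6.

Which bonds have to change for that? C1-C8 breaks, and the ring opens. O6-H6 breaks. C1-H6 forms. The hydrogen thus passes from oxygen to carbon, and the reacting atoms C1, C8, N5, O6 and H6 make up a ring of five atoms at the transition state.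

What would somebody say who had only these drawings? The forecaster reasoned that the ring bond would stretch at the outset. It thought that H6 would swing over to C1 only once that carbon had taken on enough negative character. The forecaster pictured a tight geometry for the transfer, and it expected the transition state to be reached roughly midway along the path. It expected no intermediate and no hidden second phase, and the path should then be a smooth one. The forecaster argued that opening the small ring would offset the cost of breaking two bonds at once, so it expected the barrier to stay short of extreme.

Each of these claims needs a number, and the numbers need a convention. On the energies, what follows is electronic energy at B3LYP-D3(BJ)/def2-SVP in the gas phase wherever nothing else is named, with each barrier counted from the minimum at the reactant end of the path. On the bonds, by bond order is meant the Wiberg bond order in the IAO basis, by charge the IAO charge.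

Where do the three changing bonds stand at the reactant end of the stretch, and what has been paid there? In the calculation, 4% into the stretch of the path in which the bonds change, the electronic energy at B3LYP-D3(BJ)/def2-SVP in the gas phase stands at 19.3 kcal/mol above the minimum at the reactant end of the path; C1-H6 is 1.91 Å long (bond order 0.05), C1-C8 is 1.70 Å long (0.91), O6-H6 is 0.98 Å long (0.81).

The next thing to know is where the top of the path lies. The computed path shows that the transition state lies at 51% of the stretch of the path in which the bonds change. Concerning that position, the blind forecast that the transition state would be central holds: judged by how far the bond changes have come, the transition state is central.

How high is the top? The path's own level gives a barrier in electronic energy above the minimum at the reactant end of the path at B3LYP-D3(BJ)/def2-SVP in the gas phase that comes to 59.8 kcal/mol. A single-point energy on the same geometries yields a barrier in electronic energy above the minimum at the reactant end of the path at ωB97M-V/def2-TZVP//B3LYP-D3(BJ)/def2-SVP in the gas phase that comes to 65.3 kcal/mol. The blind forecast of 33.0 kcal/mol for the barrier in electronic energy above the minimum at the reactant end of the path at B3LYP-D3(BJ)/def2-SVP in the gas phase was 26.8 kcal/mol too low.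

Can a sequence be read from the points at which each bond is midway through its change? For the ring bond, C1-C8 reaches half of its change at 47% of the stretch of the path in which the bonds change. For the bond to carbon, C1-H6 reaches half of its change at 50% of that stretch. As to the sequence of these two, the blind forecast that C1-C8 would change before C1-H6 along the path stays open: the calculation does not settle it.

Is there any break in the course of the path? The forecast that the path would run in one stage holds: the path runs in one stage.

What remains is the product end, where the chain is open and the former H6 sits on C1. There, 100% into the stretch of the path in which the bonds change, the electronic energy at B3LYP-D3(BJ)/def2-SVP in the gas phase stands at 28.7 kcal/mol above the minimum at the reactant end of the path; C1-H6 is 1.10 Å long (bond order 0.90), C1-C8 is 2.33 Å long (0.04), O6-H6 is 1.84 Å long (0.05).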